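How high is the barrier when an aryl radical attacks the alkene carried on its neighbouring amide nitrogen?

The reaction as drawn is `c1[c:2]c(c(N2CCC(CC2)C)cc1C#CCN(C)C)N(C[CH:9]=[CH2:7])C(=O)c1oc(cc1)C#N>>c1(ccc(C(N2C[C@H:9]([CH2:7])[c:2]3cc(cc(c32)N2CCC(C)CC2)C#CCN(C)C)=O)o1)C#N`.

As drawn, the step is a five-membered ring closure by an aryl radical onto an allyl group.

Which bonds change? The radical sits on C2, a ring carbon next to the carbon that bears the amide nitrogen. That nitrogen carries the allyl chain, with C9 as its inner alkene carbon and C7 as its terminal carbon. It also carries a carbonyl group joined to a furan ring that bears the cyano group. C9-C2 forms, and C7-C9 falls to a single bond. In the product the unpaired electron stands on C7, a methylene carbon attached to the new ring. That ring is five-membered, holds the amide nitrogen and is fused to the benzene ring.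

What else stands around the reacting atoms? The carbon bearing the amide nitrogen has, as its other ring neighbour, a carbon bonded to the nitrogen of a methylpiperidine ring. The other neighbour of C2 bears hydrogen, and the next carbon carries the alkyne chain with its dimethylamino group.

How far apart are C9 and C2 in the transition state? The computed structure shows C9-C2 of length 2.31 Å at the transition state. Set beside it stands C9-C2 at 1.53 Å in the path's last minimum.

And the alkene bond? The calculation finds C7-C9 at 1.32 Å at the start of the path, C7-C9 at 1.35 Å at the transition state and C7-C9 at 1.49 Å at the path's end.

What does reaching this transition state cost? For the energies, barriers start from the minimum on the reactant side, in gas-phase electronic energy. Behind coordinates and energies stands a neural network potential, OrbMol v2. This step has a barrier of 5.6 kcal/mol. The barrier rests on a single starting conformer.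

And the energy of the whole step? The calculation shows a reaction energy of -31.5 kcal/mol between the minima at either end. The potential approximates ωB97M-V in def2-TZVPD.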